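`COC(OC)/[C:3](C)=[S+:8]/[O-:5].FC(F)(F)[C:7]#[CH:4]`

How high is the barrier of this step, if one saddle point can be quoted as several different numbers?

Start with the drawing. C3 carries a methyl group and a dimethoxymethyl group, and it is doubly bonded to S8, which carries O5. In the other partner, C7 bears the trifluoromethyl group and C4 bears a hydrogen. Written out, the step is `COC(OC)/[C:3](C)=[S+:8]/[O-:5].FC(F)(F)[C:7]#[CH:4]>>COC(OC)[C@:3]1(C)[S:8][O:5][C:7](C(F)(F)F)=[CH:4]1`.

As drawn, from left to right, this step is a 1,3-dipolar cycloaddition of a sulfine (a thiocarbonyl oxide) to an alkyne.

C3-C4 and O5-C7 are the new bonds, C3-S8 drops to a single bond, and C4-C7 drops from a triple to a double bond. The product is a five-membered ring that holds sulfur and oxygen.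

What could one foresee from this? The forecaster reasoned that the carbon end of the dipole would be nucleophilic and the alkyne electron-poor. It expected a small orbital gap and a lowered electronic barrier. The forecaster thought that the quaternary centre at C3 would add a cost, and that the trifluoromethyl group near the O5-C7 bond would add another. For the energy of the whole step, the forecaster reasoned that two pi bonds, one of them a weak carbon-sulfur double bond, would be traded for two new sigma bonds. It judged that closing the ring would cost little, and it expected a reaction running downhill.

One convention comes before any energy: what follows is electronic energy at ωB97M-V/def2-TZVP on geometries from B3LYP-D3(BJ)/def2-SVP in the gas phase wherever nothing else is named, with each barrier counted from the separated molecules. The calculation places the saddle point at a barrier in electronic energy above the separated molecules at ωB97M-V/def2-TZVP//B3LYP-D3(BJ)/def2-SVP in the gas phase that comes to 20.5 kcal/mol. The blind forecast of 17.0 kcal/mol for the barrier in electronic energy above the separated molecules at ωB97M-V/def2-TZVP//B3LYP-D3(BJ)/def2-SVP in the gas phase lies 3.5 kcal/mol under the calculated value.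

Now let us go through the kinds of energy in turn. Zero-point energy is the next term, giving a barrier in electronic energy with zero-point energy above the separated molecules at ωB97M-V/def2-TZVP//B3LYP-D3(BJ)/def2-SVP in the gas phase that comes to 21.3 kcal/mol. The enthalpy of activation is the heat content of the saddle point minus that of the starting molecules, with the thermal energy of motion and the pressure-volume term included. This step has a barrier in enthalpy above the separated molecules at ωB97M-V/def2-TZVP//B3LYP-D3(BJ)/def2-SVP in the gas phase that comes to 20.8 kcal/mol. Turning to free energy, the harmonic treatment yields a barrier in free energy (harmonic, 1 atm) above the separated molecules at ωB97M-V/def2-TZVP//B3LYP-D3(BJ)/def2-SVP in the gas phase that comes to 34.0 kcal/mol. Treating the low modes after Grimme gives a barrier in free energy (low modes after Grimme, 1 atm) above the separated molecules at ωB97M-V/def2-TZVP//B3LYP-D3(BJ)/def2-SVP in the gas phase that comes to 34.8 kcal/mol. Changing the standard state leads to a barrier in free energy (harmonic, 1 M) above the separated molecules at ωB97M-V/def2-TZVP//B3LYP-D3(BJ)/def2-SVP in the gas phase that comes to 32.1 kcal/mol. The same change with the Grimme low modes leads to a barrier in free energy (low modes after Grimme, 1 M) above the separated molecules at ωB97M-V/def2-TZVP//B3LYP-D3(BJ)/def2-SVP in the gas phase that comes to 32.9 kcal/mol.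

So far every count began at the separated molecules. The two partners also form a complex, and that minimum is a second starting point. It gives a barrier in electronic energy above the complex of the two partners at ωB97M-V/def2-TZVP//B3LYP-D3(BJ)/def2-SVP in the gas phase that comes to 25.7 kcal/mol. In free energy it gives a barrier in free energy (harmonic, 1 M) above the complex of the two partners at ωB97M-V/def2-TZVP//B3LYP-D3(BJ)/def2-SVP in the gas phase that comes to 28.8 kcal/mol. Counted from the complex of the two partners the barrier in electronic energy at B3LYP-D3(BJ)/def2-SVP in the gas phase is 7.4 kcal/mol higher than counted from the separated molecules. One caution: in a basis of this size each partner borrows the other's basis functions once the two are close, which lowers the complex and the transition state by a few kcal/mol against the separated molecules (basis-set superposition).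

Last comes the place where the step leads. The path closes with a reaction energy in electronic energy between the minima at the two ends of the path at B3LYP-D3(BJ)/def2-SVP in the gas phase that comes to -58.7 kcal/mol. The ring product stands at a reaction energy in electronic energy between the minima at the two ends of the path at ωB97M-V/def2-TZVP//B3LYP-D3(BJ)/def2-SVP in the gas phase that comes to -49.6 kcal/mol. The two sides differ by a reaction energy in electronic energy between the separate, relaxed molecules of the two sides at ωB97M-V/def2-TZVP//B3LYP-D3(BJ)/def2-SVP in the gas phase that comes to -54.7 kcal/mol. The blind forecast of -40.0 kcal/mol for the reaction energy in electronic energy between the separate, relaxed molecules of the two sides at ωB97M-V/def2-TZVP//B3LYP-D3(BJ)/def2-SVP in the gas phase lies 14.7 kcal/mol over the calculated value.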